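In `O=C1CC[N+:2](=[CH2:1])[N-:7]1.C[N:5]=[CH2:8]>>C[N:5]1[CH2:1][N:2]2CCC(=O)[N:7]2[CH2:8]1` you have two bonds to make, C1-N5 and N7-C8, and none to break. C1-N2 drops to a single bond, and N5-C8 drops to a single bond as well. Look at the left partner: N2 carries the positive formal charge, N7 carries the negative one, and C1 is a methylene end on N2. The imine brings N5, which bears a methyl group, and C8, a second methylene end. Both formal charges are gone in the product, `CN1CN2CCC(=O)N2C1`, where the original five-membered ring shares an edge with a new five-membered ring.

The step drawn here, read from left to right, is a 1,3-dipolar cycloaddition of an azomethine imine to an imine.

How high is the barrier of this step? You will meet several numbers for one saddle point, the endo transition state, and all of them are correct. Which kind of energy is meant? From which starting point is it counted?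

Let us fix a convention: unless something else is named, an energy here is an electronic energy at ωB97M-V/def2-TZVP on geometries from B3LYP-D3(BJ)/def2-SVP in the gas phase, and a barrier is counted from the separated molecules. On that footing the step has a barrier of 7.2 kcal/mol in electronic energy above the separated molecules at ωB97M-V/def2-TZVP//B3LYP-D3(BJ)/def2-SVP in the gas phase.

Now go through the kinds of energy, starting from that bare electronic energy. What does zero-point energy do? The step then has a barrier of 9.4 kcal/mol in electronic energy with zero-point energy above the separated molecules at ωB97M-V/def2-TZVP//B3LYP-D3(BJ)/def2-SVP in the gas phase. And enthalpy? That brings you to a barrier of 8.5 kcal/mol in enthalpy above the separated molecules at ωB97M-V/def2-TZVP//B3LYP-D3(BJ)/def2-SVP in the gas phase. Free energy brings you to a barrier of 22.1 kcal/mol in free energy (harmonic, 1 atm) above the separated molecules at ωB97M-V/def2-TZVP//B3LYP-D3(BJ)/def2-SVP in the gas phase.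

Next come the low modes. Grimme's treatment gives each vibration an entropy between that of a harmonic oscillator and that of a free rotor, the softer the vibration the closer to the rotor, while zero-point energy and enthalpy stay harmonic. With that treatment the step has a barrier of 22.2 kcal/mol in free energy (low modes after Grimme, 1 atm) above the separated molecules at ωB97M-V/def2-TZVP//B3LYP-D3(BJ)/def2-SVP in the gas phase.

One choice remains in this series, the standard state. Change it, and the step has a barrier of 20.3 kcal/mol in free energy (low modes after Grimme, 1 M) above the separated molecules at ωB97M-V/def2-TZVP//B3LYP-D3(BJ)/def2-SVP in the gas phase. The harmonic treatment at that same standard state gives a barrier of 20.3 kcal/mol in free energy (harmonic, 1 M) above the separated molecules at ωB97M-V/def2-TZVP//B3LYP-D3(BJ)/def2-SVP in the gas phase.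

Up to here every count has started from the separated molecules. Where else can it start? The two partners also form a complex, and that minimum at the reactant end of the path is a starting point of its own. From that complex the step has a barrier of 12.6 kcal/mol in electronic energy above the complex of the two partners at ωB97M-V/def2-TZVP//B3LYP-D3(BJ)/def2-SVP in the gas phase. Free energy takes the same zero in a barrier of 15.6 kcal/mol in free energy (low modes after Grimme, 1 M) above the complex of the two partners at ωB97M-V/def2-TZVP//B3LYP-D3(BJ)/def2-SVP in the gas phase.

How far apart do the two zeros lie? Counted from the complex of the two partners the barrier in electronic energy at B3LYP-D3(BJ)/def2-SVP in the gas phase is 6.6 kcal/mol higher than counted from the separated molecules. Keep basis-set superposition in mind: with a double-zeta basis, partners that sit close use each other's basis functions, so the complex and the saddle point both come out a few kcal/mol too low relative to the separated molecules.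

And where does the step lead? The path has a reaction energy in electronic energy between the minima at the two ends of the path at B3LYP-D3(BJ)/def2-SVP in the gas phase that comes to -26.4 kcal/mol. It also has a reaction energy in electronic energy between the minima at the two ends of the path at ωB97M-V/def2-TZVP//B3LYP-D3(BJ)/def2-SVP in the gas phase that comes to -30.2 kcal/mol.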